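`CC(=O)[N-:1][N+:7](C)=[CH2:2].COC[CH:3]=[CH2:5]`

The bonds to be made are C2-C5 and N1-C3, in the reaction `CC(=O)[N-:1][N+:7](C)=[CH2:2].COC[CH:3]=[CH2:5]>>COC[C@H:3]1[N:1](C(C)=O)[N:7](C)[CH2:2][CH2:5]1`. As drawn, from left to right, this step is a 1,3-dipolar cycloaddition of an azomethine imine to an alkene. The left side holds two molecules. One of them, `CC(=O)[N-:1][N+:7](C)=[CH2:2]`, is the azomethine imine: N1 carries an acetyl group and a formal negative charge, N7 carries a methyl group and a formal positive charge, and C2 is a methylene end, double-bonded to N7. The other, `COC[CH:3]=[CH2:5]`, is the alkene: C3 bears a methoxymethyl group, and C5 is a methylene end, double-bonded to C3. The right side holds one molecule, `COC[C@@H:3]1[CH2:5][CH2:2][N:7](C)[N:1]1C(C)=O`, a saturated five-membered ring with two neighbouring nitrogens in it. Each new bond links one starting molecule to the other. C2-C5 joins the two methylene ends. N1-C3 joins the acetyl-bearing nitrogen to the carbon with the methoxymethyl group, which puts that group on the ring carbon next to N1. C2-N7 drops to a single bond, and C5-C3 drops to a single bond. No bond is lost outright. N1 and N7 carry no formal charge on the product side. C3 is a stereocentre in the product, drawn as one configuration. For both reaction energies the reactant side's energy is taken off the product side's: a difference between the separate, relaxed molecules of the two sides; geometries, harmonic frequencies and energies are all computed at B3LYP-D3(BJ)/def2-SVP in the gas phase; throughout this class two molecules become one. In electronic energy the reaction energy is -52.7 kcal/mol, with zero-point energy -47.6 kcal/mol: this step's correction comes to +5.1 kcal/mol. The correction is a change in zero-point energy, the energy that every vibration keeps even at absolute zero: where two molecules join, part of their translation and rotation turns into new vibrations, which add to the product side's zero-point energy. Taking every class together, over 22,029 computed steps in which two molecules become one, none larger than 28 non-hydrogen atoms, the correction has a median of +4.5 kcal/mol, and four in five lie between +3.4 kcal/mol and +5.6 kcal/mol; for a step whose class is not counted, that gives: electronic reaction energy plus 4.5 kcal/mol, margin 1.1 kcal/mol. That count is mostly of cycloadditions, though, and a whole class of any kind can lie outside its margin. +4.7 kcal/mol is the median correction of 238 counted steps of this one class; four in five of them lie from +4.3 kcal/mol to +5.1 kcal/mol; this step lies at the upper end of that range. For a further step of the class: add 4.7 kcal/mol to its electronic reaction energy to obtain the one with zero-point energy; margin 0.4 kcal/mol (how far that range reaches from its median); such a margin covers the correction alone and says nothing of how accurate either reaction energy is. This step by the coarser rule: -48.2 kcal/mol, against -47.6 kcal/mol from the calculation, a gap of 0.6 kcal/mol, inside that rule's margin of 1.1 kcal/mol. The class's rule on this step: -52.7 kcal/mol plus 4.7 kcal/mol gives -48.0 kcal/mol, 0.4 kcal/mol from the computed -47.6 kcal/mol, inside the class's margin of 0.4 kcal/mol; the nearer estimate is the class's.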